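`CO[C@@H:8]1[CH:3]=[C:4](Cc2ccccc2)[C:7]1=O`

Start with what sits where. On the left, C8 carries a methoxy group and one hydrogen. C4 carries a benzyl group, whose phenyl ring stands one carbon away from C4. C7 carries the carbonyl oxygen and sits between C8 and C4. C3 carries one hydrogen and is double-bonded to C4. Those four carbons close a four-membered ring. I count them again: C3, C4, C7, C8. Four. Good.

Now the whole change as drawn: `CO[C@@H:8]1[CH:3]=[C:4](Cc2ccccc2)[C:7]1=O>>CO/[CH:8]=[CH:3]\[C:4](Cc1ccccc1)=[C:7]=O`. As drawn, from left to right, this step is an electrocyclic ring opening of a cyclobutenone to a vinylketene.

I go through the bonds one at a time. C7-C8 breaks. That is the ring bond between the carbonyl carbon and the carbon with the methoxy group. C7-C4 rises to a double bond. C3-C8 rises to a double bond. C4-C3 drops to a single bond. I check the right side. The ring is gone. C7 keeps its oxygen and is now the central carbon of a ketene unit. C8 keeps its methoxy group. C4 keeps its benzyl group. The chain now runs C8, C3, C4, C7. One bond breaks, none forms, three others change order. I am sure of that much.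

Next I set down what was expected from these structures alone. The forecaster reasoned that the methoxy group would stabilize positive character developing at C8. It thought that this would lower the barrier. The forecaster judged that the benzyl group would be a spectator. It reasoned that opening the four-membered ring would release energy. The forecaster concluded that the transition state should therefore come early, before the midpoint of the bond cleavage. The forecaster pictured one stage through one transition state, with no intermediate.

Now I turn to the calculation. Unless something else is named, an energy here is an electronic energy at B3LYP-D3(BJ)/def2-SVP in the gas phase, and a barrier is counted from the minimum at the reactant end of the path. The bond I look at is the ring bond C7-C8. By bond order is meant the Wiberg bond order in the IAO basis.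

I look at the ring bond at a point on the way up. 26% into the stretch of the path in which the bonds change, the electronic energy at B3LYP-D3(BJ)/def2-SVP in the gas phase stands at 22.0 kcal/mol above the minimum at the reactant end of the path; C7-C8 is 1.90 Å long (bond order 0.69).

How high is the top? The climb comes out as a 32.6 kcal/mol barrier in electronic energy above the minimum at the reactant end of the path at B3LYP-D3(BJ)/def2-SVP in the gas phase. Beside it stands a 37.5 kcal/mol barrier in electronic energy above the minimum at the reactant end of the path at ωB97M-V/def2-TZVP//B3LYP-D3(BJ)/def2-SVP in the gas phase. The blind forecast of 27.0 kcal/mol for the barrier in electronic energy above the minimum at the reactant end of the path at B3LYP-D3(BJ)/def2-SVP in the gas phase was 5.6 kcal/mol too low.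

Where does the top lie among the changing bonds? The transition state comes at 52% of the stretch of the path in which the bonds change. And the midway mark of the ring bond? C7-C8 is half changed at 47% of that stretch. As for position, the blind forecast that the transition state would be early does not hold: judged by how far the bond changes have come, the transition state is central.

Now the shape of the path: the forecast that the path would run in one stage holds: the path runs in one stage.

Then I look at the ring bond at the top. 52% into the stretch of the path in which the bonds change, the electronic energy at B3LYP-D3(BJ)/def2-SVP in the gas phase stands at 32.6 kcal/mol above the minimum at the reactant end of the path; C7-C8 is 2.14 Å long (bond order 0.40). The point at 52% of that stretch is not the path's end: its energy stands 35.0 kcal/mol above the minimum at the product end of the path. The step has a reaction energy in electronic energy between the minima at the two ends of the path at B3LYP-D3(BJ)/def2-SVP in the gas phase that comes to -2.4 kcal/mol.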